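Which bonds have to be made and broken in `CCO/[CH:8]=[CH:5]/[CH2:4][N:3]=[N+:2]=[N-:9]>>CCO[C@H:8]([CH:5]=[CH2:4])[N:9]=[N+:2]=[N-:3]`?

As drawn, from left to right, this step is a [3,3]-sigmatropic shift of an allylic azide (Winstein rearrangement).

N9-C8 has to be made and N3-C4 has to be broken. The reactant is a chain of three carbons: C4 is a methylene carbon carrying the azide group through N3, C5 bears one hydrogen, and C8 bears one hydrogen and the ethoxy group through its oxygen. C5-C8 is the double bond of the reactant, drawn trans, and N9 is the terminal nitrogen of the azide group. In the step, C5-C8 drops to a single bond and C4-C5 rises to a double bond. The product has its azide group on C8 through N9, with N3 now terminal; C8 is a drawn stereocentre bearing ethoxy and hydrogen, and C4 is the methylene end of a new vinyl group.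

Both barriers count from the reactant at its lowest located minimum, at B3LYP-D3(BJ)/def2-SVP in the gas phase, with geometries and harmonic frequencies of that level; in this class one molecule passes through the saddle point. No vibration is ever at rest; what all of them keep at absolute zero is the zero-point energy, and its change enters the barrier. This step has an electronic barrier of 21.5 kcal/mol; with zero-point energy it stands at 20.1 kcal/mol: a correction of -1.4 kcal/mol. -1.4 kcal/mol is the median correction over 71 of the class's steps, and -1.6 kcal/mol to -1.1 kcal/mol holds four in five of them; the step told here lies inside that range. With only the electronic barrier of a further step in hand: take off 1.4 kcal/mol, keep 0.3 kcal/mol as margin; at least four of five counted steps lay inside. Here: 21.5 kcal/mol less 1.4 kcal/mol leaves 20.1 kcal/mol, against 20.1 kcal/mol computed: 0.0 kcal/mol apart, inside the margin.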